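What does the step `Brc1ccc(/[CH:9]=[CH:4]/[CH2:5][SiH3:2])cc1>>Brc1ccc([C@H:9]([SiH3:2])[CH:4]=[CH2:5])cc1` change, bond by bond, and where does it stand among the steps of its class?

The silyl group, with three hydrogens on Si2, sits on C5, a methylene carbon joined to C4. C4 carries one hydrogen and is double-bonded to C9, and this double bond is drawn trans. C9 carries one hydrogen and a phenyl ring with bromine para to the chain. As drawn, from left to right, this step is a 1,3-silyl shift of an allylsilane.

The two sides are isomers. On the left stands an allylsilane whose double bond ends at the ring-bearing carbon C9. On the right stands an allylsilane whose double bond ends at C5, a terminal methylene carbon with two hydrogens, and C4 and C5 now form a vinyl group. On the product side, Si2-C9 is a new bond and Si2-C5 is lost, as Si2 passes from C5 to C9. C5-C4 rises to a double bond, and C4-C9 drops to a single bond. C9 now bears four different groups: hydrogen, silyl, vinyl and the ring. It is drawn as a stereocentre of one configuration, whereas the reactant has no stereocentre.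

Only the level of the energy changes: the geometries are those of B3LYP-D3(BJ)/def2-SVP; by reaction energy is meant the difference between the reactant and the product, each at its lowest located minimum; the energies are electronic, in the gas phase. From B3LYP/def2-SVP to B3LYP-D3(BJ)/def2-SVP this step's reaction energy goes from 9.2 kcal/mol to 6.3 kcal/mol; the shift is -2.9 kcal/mol. Among the 227 steps counted for this class, the shift has its median at -2.0 kcal/mol; -2.8 kcal/mol to -0.7 kcal/mol holds eight of ten; this step is among those counted and lies under that span. For a further step of this class, the class's rule gives its reaction energy at B3LYP-D3(BJ)/def2-SVP as the one at B3LYP/def2-SVP less 2.0 kcal/mol, with a margin of 1.3 kcal/mol, that span's farthest reach from its median; it is the shift's spread that the margin measures: how near either level comes to the true value is another matter. For this step the rule yields 9.2 kcal/mol less 2.0 kcal/mol, that is 7.2 kcal/mol; at B3LYP-D3(BJ)/def2-SVP the calculation gives 6.3 kcal/mol; 0.9 kcal/mol apart, inside the margin; since the margin is the span's longer side, a step beyond the end nearer the median can still lie inside it.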